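I start with what is drawn. The reactant is `CC(C[C:3](N)=[O:8])[NH:7][OH:1]`. C3 is a carbonyl carbon. It carries O8 by a double bond, an amino group, and a methylene group. That methylene leads to a carbon bearing a methyl group and N7. N7 carries H7 and O1, and O1 carries H1. The product is `CC(CC(N)O)N=O`.

Now the bonds. C3-H7 forms. O8-H1 forms. N7-H7 breaks. O1-H1 breaks. C3-O8 drops to a single bond. N7-O1 rises to a double bond. Two hydrogens cross inside one molecule. The reacting atoms C3, H7, N7, O1, H1 and O8 make a ring of six atoms at the transition state.

What would one expect from the structures alone? The forecaster reasoned that the two transfers differ in character. It reasoned that H1 would move between the two oxygens as a proton and should run ahead. The forecaster thought that H7 would then travel as a hydride to C3, and it judged this the hard part. The forecaster argued that a carbonyl carbon bearing an amino group should accept a hydride poorly, so it expected a high barrier. The difficult event was expected to come toward the end, so the transition state should be late. Within the hydride motion, the forecaster expected the bond to N7 to loosen before the bond to C3 is made. The path should then show two stages through a single transition state.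

Now I walk the path. Two conventions come in here. On the bond measure, bond orders are Wiberg bond orders in the IAO basis. On energies, what follows is electronic energy at B3LYP-D3(BJ)/def2-SVP in the gas phase wherever nothing else is named, with each barrier counted from the minimum at the reactant end of the path.

I look at H1 between the two oxygens, and at where H7 stands meanwhile. The calculation finds that at 26% of the stretch of the path in which the bonds change the electronic energy at B3LYP-D3(BJ)/def2-SVP in the gas phase is 51.6 kcal/mol above the minimum at the reactant end of the path, with C3-H7 at 1.63 Å (bond order 0.15), O8-H1 at 1.12 Å (0.55), N7-H7 at 1.09 Å (0.75), O1-H1 at 1.42 Å (0.33).

Where does the top lie? The calculation finds that the transition state comes at 39% of the stretch of the path in which the bonds change. The climb to it comes out as a barrier of 57.7 kcal/mol in electronic energy above the minimum at the reactant end of the path at B3LYP-D3(BJ)/def2-SVP in the gas phase. On the same geometries the calculation also gives a barrier of 63.5 kcal/mol in electronic energy above the minimum at the reactant end of the path at ωB97M-V/def2-TZVP//B3LYP-D3(BJ)/def2-SVP in the gas phase. On the height: the blind forecast of 46.0 kcal/mol for the barrier in electronic energy above the minimum at the reactant end of the path at B3LYP-D3(BJ)/def2-SVP in the gas phase came out 11.7 kcal/mol too low.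

How do the two hydrogens compare at the top? The calculation finds that at the transition state, N7-H7 is less advanced than O1-H1. On the position of the top: the blind forecast that the transition state would be late holds: judged by how far the bond changes have come, the transition state is late.

Next I look past the top, at H7 between N7 and C3. The calculation finds that at 51% of the stretch of the path in which the bonds change the electronic energy at B3LYP-D3(BJ)/def2-SVP in the gas phase is 54.8 kcal/mol above the minimum at the reactant end of the path, with C3-H7 at 1.16 Å (bond order 0.70), O8-H1 at 0.99 Å (0.75), N7-H7 at 1.55 Å (0.21), O1-H1 at 1.64 Å (0.12).

Which bonds go in which sequence? For the two bonds of H1, along the path O8-H1 and O1-H1 change together. Against the nitrogen end, along the path N7-H7 lags behind O8-H1. On the two bonds of H7: the blind forecast that N7-H7 would change before C3-H7 along the path stays open: the calculation does not settle it. On the shape of the path: the forecast that the path would run in two stages does not hold: along the path the bonds change in one stage.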